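In `FC(F)[C:1]#[N+:7][S-:6].C[C:3](C)=[CH:2]C=O>>C[C:3]1(C)[C:1](C(F)F)=[N:7][S:6][C@H:2]1C=O`, the bonds to be made are C1-C3 and S6-C2, and the multiple bonds to be reduced in order are C1-N7 and C3-C2. As drawn, from left to right, this step is a 1,3-dipolar cycloaddition of a nitrile sulfide to an alkene. The nitrile sulfide `FC(F)[C:1]#[N+:7][S-:6]` is a three-atom unit with C1 and S6 at its ends and N7 between them. C1 bears a difluoromethyl group and is triply bonded to N7. N7 carries a formal positive charge and is singly bonded to S6, which carries a formal negative charge and has no other neighbour. The alkene `C[C:3](C)=[CH:2]C=O` has its carbon-carbon double bond between C3 and C2. C3 bears two methyl groups and no hydrogen. C2 bears one hydrogen and a formyl group, whose carbon-oxygen double bond is the same on both sides of the arrow. The pairing of the ends is fixed by the labels: C1 meets C3, the carbon with the two methyl groups, and S6 meets C2, the carbon with the formyl group. Two bonds form and none breaks. C3-C2 drops to a single bond, and C1-N7 is a double bond on the right of the arrow. New in `C[C:3]1(C)[C:1](C(F)F)=[N:7][S:6][C@H:2]1C=O` is a five-membered ring made up of C1, N7, S6, C2 and C3, neutral as drawn, with the nitrogen-sulfur bond retained inside it. C1 now bears the difluoromethyl group, N7 and C3; C3 has four carbon neighbours; and C2, a stereocentre as drawn, bears S6, C3, hydrogen and the formyl group. Gas phase, electronic energies, barriers from the separated molecules; the geometries come from B3LYP-D3(BJ)/def2-SVP. This step's barrier is 2.2 kcal/mol at B3LYP-D3(BJ)/def2-SVP and 5.9 kcal/mol at B3LYP-D3(BJ)/def2-TZVP: it moves by +3.7 kcal/mol. Among the 462 steps of its class computed alike the median move is +3.0 kcal/mol; between +2.2 kcal/mol and +4.2 kcal/mol lie eight of ten: this step lies inside that span. A next step of this class computed alike: its barrier at B3LYP-D3(BJ)/def2-SVP plus the class's median, give or take 1.2 kcal/mol, is what to expect at B3LYP-D3(BJ)/def2-TZVP: it held in eight of ten or more of these steps. For this step the sum is 5.2 kcal/mol and the barrier at B3LYP-D3(BJ)/def2-TZVP 5.9 kcal/mol: 0.7 kcal/mol apart, within the allowance; with nothing added the two barriers lie 3.7 kcal/mol apart; this step is itself among the 462 steps counted.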